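We write the first reaction on the board, `C[C:8](=O)[OH:4].C[C:11](N)=[CH2:9]>>C[C:8](=O)[C@@:11](C)(N)[CH2:9][OH:4]`, and we begin with its four named atoms. C8 is the carboxyl carbon of acetic acid: it carries a methyl group, a doubly bonded oxygen and O4. O4 is the hydroxyl oxygen of that acid, the oxygen with a hydrogen on it. C11 is the inner carbon of the carbon-carbon double bond of an enamine, and it carries a methyl group and an amino group. C9 is the outer carbon of that double bond, a methylene end.

Next to it goes the second reaction, `CC(C)[N:7]=[C:1]=O.N=[CH2:10]>>[H]/N=[CH:10]\[C:1](=O)[NH:7]C(C)C`, and we read its named atoms the same way. C1 is the central carbon of an isocyanate, doubly bonded to an oxygen on one side and to N7 on the other. N7 is the isocyanate nitrogen, and it carries an isopropyl group. C10 is the carbon of an imine, doubly bonded to a nitrogen that bears a hydrogen of its own. H10 is one of the two hydrogens on C10.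

Now we go back to the acid and the enamine and ask what changes. C8-C11 forms, a new bond from the carboxyl carbon to the inner carbon of the double bond. O4-C9 forms as well, so the hydroxyl oxygen ends up on the methylene end. C8-O4 breaks, and the carboxyl carbon lets go of that oxygen. C11-C9 drops to a single bond. The atoms C8, C11, C9 and O4 make up the ring of four atoms at the saddle point, each of them next to two others in that ring. On the right of the arrow, C8 is a ketone carbon, with its methyl group and its doubly bonded oxygen still in place. C11 now holds four different groups: the ketone carbon C8, the methyl group, the amino group and C9, and it is drawn as a stereocentre. C9 belongs to a primary alcohol, and O4 keeps its hydrogen. The acid group and the carbon-carbon double bond are gone, and the ketone and the alcohol stand in their place, with C11 between them.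

We put the same questions to the isocyanate and the imine. C1-C10 forms, joining the isocyanate carbon to the imine carbon. N7-H10 forms, so the nitrogen with the isopropyl group takes on a hydrogen. C10-H10 breaks, and that hydrogen leaves the imine carbon. N7-C1 drops to a single bond. Here the atoms C1, C10, H10 and N7 make up the ring of four atoms at the saddle point. On the right of the arrow we read an amide: C1 keeps its doubly bonded oxygen and now carries N7 and C10, while N7 carries the isopropyl group, C1 and the former H10. C10 keeps its double bond to nitrogen and its other hydrogen, and the imine group now hangs on the amide carbon.

Where are the two drawings alike? In each, two bonds form, one breaks and one double bond drops to a single bond. In each, a new carbon-carbon bond joins the partners, and the atom that leaves one carbon lands on the far end of a double bond. Where do they part? The atom that travels is a hydroxyl oxygen in the first reaction and a hydrogen in the second. The double bond that opens is carbon-carbon in the first reaction and carbon-nitrogen in the second. The hydrogens of the first reaction sit on the methyl groups, the hydroxyl oxygen, the amino group and the methylene end; those of the second sit on the isopropyl group, the imine carbon and the imine nitrogen.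

Side by side on the board, one or more of the bonds that form or break in the second reaction end at a hydrogen atom, in the first reaction none does; both start from two molecules and end as one; the two are paired because their electronic barriers lie within 5.0 kcal/mol, their heavy atoms within three, they share no molecule and are not of one class.

Both drawings stay in front of us, the acid's carbon-oxygen bond and the imine's carbon-hydrogen bond underlined.

The level is ωB97M-V/def2-TZVP on geometries from B3LYP-D3(BJ)/def2-SVP in the gas phase throughout; each barrier is counted from the separated molecules. Zero-point and thermal terms come from a frequency calculation at B3LYP-D3(BJ)/def2-SVP, at 298.15 K. The barrier of the first reaction, kind by kind, in kcal/mol: 64.8 (electronic energy), 65.4 (with zero-point energy), 64.6 (enthalpy), 78.7 (free energy, harmonic, 1 atm), 76.7 (free energy, low modes after Grimme, 1 M). The barrier of the second reaction, kind by kind, in kcal/mol: 65.4 (electronic energy), 63.4 (with zero-point energy), 62.7 (enthalpy), 74.8 (free energy, harmonic, 1 atm), 73.0 (free energy, low modes after Grimme, 1 M). From 1 atm to 1 M both free-energy barriers fall by 1.9 kcal/mol at 298.15 K (RT ln 24.46): in each reaction two molecules become one saddle point. Apart from the standard state, the last step moves the first reaction's barrier by about 0.0 and the second's by about +0.1 kcal/mol: the low modes' treatment after Grimme.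

The two barriers, within 1.0 kcal/mol of each other in electronic energy, lie 3.7 kcal/mol apart in free energy (low modes after Grimme, 1 M), the first reaction's the higher. Zero-point energy changes the first reaction's barrier less the second's by +2.6, the step to enthalpy by -0.1, the step to free energy by +2.0 and the last step by -0.2 kcal/mol: +4.3 kcal/mol in all, from -0.6 kcal/mol in electronic energy to +3.7 kcal/mol in free energy (low modes after Grimme, 1 M); a plus raises the first reaction's barrier against the second's. The largest of the four parts is that of zero-point energy; that step leads in 57 of every 100 pairs of this kind (a hydrogen at the changing bonds in one reaction alone; both from two molecules to one) chosen as this one is, computed alike, in which one step leads at all. Zero-point energy shifts the second reaction's barrier by -2.0 and the first reaction's by +0.6 kcal/mol; the lower of the two steps is the second reaction's.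

In the second reaction C10-H10 is the bond that breaks, and it sits on the imine carbon, beside the carbon-nitrogen double bond of the imine. Before anything changes the first reaction has eleven bonds to hydrogen as drawn, the second ten. The first reaction has eleven modes above 2,500 cm-1 in the two separate molecules and eleven at the saddle point; the second has ten and nine; in both the first count equals the number of bonds to hydrogen atoms; in the second reaction one bond to hydrogen breaks, C10-H10, and one such mode is missing at the saddle point; in the first reaction none breaks and none is missing. The modes above 2,500 cm-1 move the first reaction's barrier by -0.4 and the second's by -4.5 kcal/mol: the second reaction's part is the lower; all other modes together move the first's by +1.0 and the second's by +2.5 kcal/mol. In this pair, as in 67 of 100 of its kind, the lower zero-point step is that of the reaction with a hydrogen among the atoms whose bonds form or break; here every pair of the kind is counted, whichever step leads, and only the two zero-point steps are compared. In the second reaction one stretch of a bond to hydrogen, a mode above 2,500 cm-1, is there in the two separate molecules and not at the saddle point: that of the bond that breaks; its zero-point energy comes off the barrier; the modes above 2,500 cm-1 put 4.1 kcal/mol between the two zero-point steps, and all other modes together close 1.5 kcal/mol of that gap again.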